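Which bonds have to be made and broken in `Fc1ccc([N:6]=[N+:1]=[N-:8])cc1.C[C:9](C)=[CH:5][N+](=O)[O-]>>C[C:9]1(C)[N:8]=[N:1][N:6](c2ccc(F)cc2)[C@H:5]1[N+](=O)[O-]`? N6-C5 forms between the azide nitrogen that carries the fluorophenyl group and the carbon that carries the nitro group. N8-C9 forms between the terminal azide nitrogen and the carbon that carries the two methyl groups. No atom pair comes apart: N6-N1 drops to a single bond, and so does C5-C9. The two new bonds close a ring of five atoms in the product. As drawn, from left to right, this step is a 1,3-dipolar cycloaddition of an azide to an alkene.

Where do the structures come from? The saddle point and the minima on both sides were optimised at B3LYP-D3(BJ)/def2-SVP, and every other level in this text is a single point on those structures. At the saddle point the reacting atoms form a ring of five atoms: C5, N6, N1, N8 and C9.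

How high is the barrier at the level of the geometry, and what separates the two sides of the step? Unless the sentence names something else, read every energy as electronic energy at B3LYP-D3(BJ)/def2-SVP in the gas phase and every barrier as measured from the separated molecules. For the saddle point, the calculation gives a barrier of 13.7 kcal/mol above the separated molecules, in electronic energy at B3LYP-D3(BJ)/def2-SVP in the gas phase. The two sides of the step stand apart by a reaction energy of -28.7 kcal/mol between the separate, relaxed molecules of the two sides, in electronic energy at B3LYP-D3(BJ)/def2-SVP in the gas phase.

What comes out when the basis set is changed and the structures stay as they are? The next level to ask is B3LYP-D3(BJ)/def2-TZVP. The saddle point now has a barrier of 18.4 kcal/mol above the separated molecules, in electronic energy at B3LYP-D3(BJ)/def2-TZVP//B3LYP-D3(BJ)/def2-SVP in the gas phase. Between the two sides lies a reaction energy of -21.6 kcal/mol between the separate, relaxed molecules of the two sides, in electronic energy at B3LYP-D3(BJ)/def2-TZVP//B3LYP-D3(BJ)/def2-SVP in the gas phase. Going from B3LYP-D3(BJ)/def2-SVP to B3LYP-D3(BJ)/def2-TZVP//B3LYP-D3(BJ)/def2-SVP, in electronic energy in the gas phase, raises the barrier, counted from the separated molecules, by 4.7 kcal/mol.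

And what comes out when the basis set of the geometry's level returns and another functional takes over? That level is ωB97X-D/def2-SVP. Its single point on the saddle structure yields a barrier of 18.3 kcal/mol above the separated molecules, in electronic energy at ωB97X-D/def2-SVP//B3LYP-D3(BJ)/def2-SVP in the gas phase. The two sides are separated by a reaction energy of -36.0 kcal/mol between the separate, relaxed molecules of the two sides, in electronic energy at ωB97X-D/def2-SVP//B3LYP-D3(BJ)/def2-SVP in the gas phase. Going from B3LYP-D3(BJ)/def2-SVP to ωB97X-D/def2-SVP//B3LYP-D3(BJ)/def2-SVP, in electronic energy in the gas phase, raises the barrier, counted from the separated molecules, by 4.6 kcal/mol. Outside that comparison, ωB97M-V/def2-TZVP, which benchmarks usually find more accurate, gives this step a barrier of 19.8 kcal/mol and a reaction energy of -33.3 kcal/mol on the same geometries.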